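Question: for the ring closure `C=C[N:2]=[N+:3]=[N-:5].COB(OC)[C:8]#[CH:1]>>C=C[n:2]1[n:3][n:5][c:8](B(OC)OC)[cH:1]1`, how high is the barrier, and how does that number depend on the level at which it is evaluated?

Answer. Start with the groups on the reacting atoms. In `C=C[N:2]=[N+:3]=[N-:5]` three nitrogen atoms stand in a chain. N2 carries a vinyl group, N3 in the middle bears the formal positive charge, and N5 at the end bears the formal negative charge. In `COB(OC)[C:8]#[CH:1]` the triple bond joins C1, which carries only hydrogen, to C8, which is bonded to a boron atom holding two methoxy groups. The product `C=C[n:2]1[n:3][n:5][c:8](B(OC)OC)[cH:1]1` tells which ends meet. N2-C1 forms, and N5-C8 forms, so the vinyl-bearing nitrogen ends up next to the carbon with hydrogen, and the terminal nitrogen next to the carbon with boron. The product ring as drawn has five members, with the boron group and the vinyl group left outside it. At the saddle point the reacting atoms form a ring of five atoms: N2, N3, N5, C8 and C1.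

The saddle point and the minima on both sides of it were optimised at B3LYP-D3(BJ)/def2-SVP in the gas phase; every other level is a single point on those structures. Which height does the geometry's own level assign to the climb, and what do the other two levels say? For the convention, what follows is electronic energy at B3LYP-D3(BJ)/def2-SVP in the gas phase wherever nothing else is named, with each barrier counted from the complex of the two partners. The climb from that complex to the saddle point comes out as an 18.3 kcal/mol barrier in electronic energy above the complex of the two partners at B3LYP-D3(BJ)/def2-SVP in the gas phase, and the step ends with a reaction energy in electronic energy between the minima at the two ends of the path at B3LYP-D3(BJ)/def2-SVP in the gas phase that comes to -62.9 kcal/mol.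

Next comes the level that keeps the name of the functional and carries another basis set. Here the calculation finds a 17.8 kcal/mol barrier in electronic energy above the complex of the two partners at B3LYP-D3(BJ)/6-31G(d)//B3LYP-D3(BJ)/def2-SVP in the gas phase. As for the shift, going from B3LYP-D3(BJ)/def2-SVP to B3LYP-D3(BJ)/6-31G(d)//B3LYP-D3(BJ)/def2-SVP, in electronic energy in the gas phase, moves the barrier, counted from the complex of the two partners, by 0.5 kcal/mol, which counts as about the same. Between the end points this single point yields a reaction energy in electronic energy between the minima at the two ends of the path at B3LYP-D3(BJ)/6-31G(d)//B3LYP-D3(BJ)/def2-SVP in the gas phase that comes to -64.3 kcal/mol.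

The remaining level differs in both parts of its name. It assigns the step a 24.9 kcal/mol barrier in electronic energy above the complex of the two partners at M06-2X/def2-TZVP//B3LYP-D3(BJ)/def2-SVP in the gas phase, along with a reaction energy in electronic energy between the minima at the two ends of the path at M06-2X/def2-TZVP//B3LYP-D3(BJ)/def2-SVP in the gas phase that comes to -62.8 kcal/mol. Against the geometry's own level, going from B3LYP-D3(BJ)/def2-SVP to M06-2X/def2-TZVP//B3LYP-D3(BJ)/def2-SVP, in electronic energy in the gas phase, raises the barrier, counted from the complex of the two partners, by 6.5 kcal/mol.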